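In `O=c1o[cH:1][c:8](-c2ccccc2)[cH:3][cH:7]1.CS[C:9]#[CH:6]>>CS[C:9]1=[CH:6][C@@H:7]2C(=O)O[C@H:1]1[C:8](c1ccccc1)=[CH:3]2`, the pyrone carbon C1 is bonded to the ring oxygen and C7 to the carbonyl carbon, a phenyl group sits on C8 next to C1, and the alkyne carbon C9 carries a methylthio group while C6 carries a hydrogen. As drawn, from left to right, this step is a Diels-Alder reaction of a 2-pyrone with an alkyne. Two bonds form, C7-C6 and C1-C9. C8-C1 drops to a single bond and C7-C3 drops to a single bond, C6-C9 drops from a triple to a double bond, and C3-C8 rises to a double bond. In the product the carbonyl carbon and the ring oxygen bridge C7 and C1.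

The forecaster reasoned that the pyrone must give up part of its delocalization and that the linear alkyne must bend. A barrier above that of a simple open-chain diene with an activated alkene would follow, and the donor sulfur should bring it below that of an unactivated alkyne. For the reaction energy, the forecaster reasoned that two sigma bonds formed at the expense of two pi bonds should release energy. It reasoned that the lost delocalization of the pyrone and the bridged ring should offset part of that.

As for the energies, the level is ωB97M-V/def2-TZVP//B3LYP-D3(BJ)/def2-SVP in the gas phase and the energies are given in electronic energy, unless something else is named; a barrier is counted from the separated molecules. For the saddle point the calculation finds a barrier in electronic energy above the separated molecules at ωB97M-V/def2-TZVP//B3LYP-D3(BJ)/def2-SVP in the gas phase that comes to 19.4 kcal/mol. The blind forecast of 26.0 kcal/mol for the barrier in electronic energy above the separated molecules at ωB97M-V/def2-TZVP//B3LYP-D3(BJ)/def2-SVP in the gas phase lies 6.6 kcal/mol over the calculated value.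

Zero-point energy comes in first, with a barrier in electronic energy with zero-point energy above the separated molecules at ωB97M-V/def2-TZVP//B3LYP-D3(BJ)/def2-SVP in the gas phase that comes to 20.1 kcal/mol. Enthalpy stands beside it, with a barrier in enthalpy above the separated molecules at ωB97M-V/def2-TZVP//B3LYP-D3(BJ)/def2-SVP in the gas phase that comes to 19.7 kcal/mol. The free energy of activation is the Gibbs energy of the saddle point minus that of the separated molecules, the quantity that enters the rate of the step. The harmonic treatment yields a barrier in free energy (harmonic, 1 atm) above the separated molecules at ωB97M-V/def2-TZVP//B3LYP-D3(BJ)/def2-SVP in the gas phase that comes to 33.1 kcal/mol, and its counterpart for the other standard state is a barrier in free energy (harmonic, 1 M) above the separated molecules at ωB97M-V/def2-TZVP//B3LYP-D3(BJ)/def2-SVP in the gas phase that comes to 31.2 kcal/mol. Grimme's treatment of the low modes brings a barrier in free energy (low modes after Grimme, 1 atm) above the separated molecules at ωB97M-V/def2-TZVP//B3LYP-D3(BJ)/def2-SVP in the gas phase that comes to 33.8 kcal/mol; at the other standard state the same treatment brings a barrier in free energy (low modes after Grimme, 1 M) above the separated molecules at ωB97M-V/def2-TZVP//B3LYP-D3(BJ)/def2-SVP in the gas phase that comes to 31.9 kcal/mol.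

The same geometries can also be taken to other levels. The barrier in electronic energy above the separated molecules in the gas phase, always with the saddle point and the minima on both sides as optimised at B3LYP-D3(BJ)/def2-SVP, comes to 14.7 kcal/mol at B3LYP-D3(BJ)/def2-SVP, 18.3 kcal/mol at M06-2X/6-311+G(d,p), 12.3 kcal/mol at PBE0-D3(BJ)/def2-SVP, 14.9 kcal/mol at PBE0-D3(BJ)/def2-TZVP and 19.4 kcal/mol at ωB97M-V/def2-TZVP. Measured as a shift, going from B3LYP-D3(BJ)/def2-SVP to M06-2X/6-311+G(d,p)//B3LYP-D3(BJ)/def2-SVP, in electronic energy in the gas phase, raises the barrier, counted from the separated molecules, by 3.6 kcal/mol. In the same comparison, going from B3LYP-D3(BJ)/def2-SVP to PBE0-D3(BJ)/def2-SVP//B3LYP-D3(BJ)/def2-SVP, in electronic energy in the gas phase, lowers the barrier, counted from the separated molecules, by 2.4 kcal/mol. The triple-zeta counterpart completes the comparison: going from B3LYP-D3(BJ)/def2-SVP to PBE0-D3(BJ)/def2-TZVP//B3LYP-D3(BJ)/def2-SVP, in electronic energy in the gas phase, moves the barrier, counted from the separated molecules, by 0.2 kcal/mol, which counts as about the same.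

The step closes with a reaction energy in electronic energy between the minima at the two ends of the path at ωB97M-V/def2-TZVP//B3LYP-D3(BJ)/def2-SVP in the gas phase that comes to -36.7 kcal/mol. The geometry's own functional returns a reaction energy in electronic energy between the minima at the two ends of the path at B3LYP-D3(BJ)/def2-SVP in the gas phase that comes to -33.2 kcal/mol. The two sides as separate species give a reaction energy in electronic energy between the separate, relaxed molecules of the two sides at ωB97M-V/def2-TZVP//B3LYP-D3(BJ)/def2-SVP in the gas phase that comes to -43.4 kcal/mol. The blind forecast of -24.0 kcal/mol for the reaction energy in electronic energy between the separate, relaxed molecules of the two sides at ωB97M-V/def2-TZVP//B3LYP-D3(BJ)/def2-SVP in the gas phase lies 19.4 kcal/mol over the calculated value.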